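`c1csc([C:4]#[N+:7][O-:1])c1.CO[C:5]#[CH:6]`

Two bonds have to be made here, C4-C6 and O1-C5, in `c1csc([C:4]#[N+:7][O-:1])c1.CO[C:5]#[CH:6]>>CO[c:5]1[o:1][n:7][c:4](-c2cccs2)[cH:6]1`. Nothing is drawn as breaking outright. C4-N7 is drawn triple on the left, and so is C6-C5. On the right, both stand inside a ring of five atoms. Reading around that ring, I go O1, N7, C4, C6, C5, and back to O1. C4 carries the thiophene ring. C5 carries the methoxy group.

As drawn, from left to right, this step is a 1,3-dipolar cycloaddition of a nitrile oxide to an alkyne.

Now my questions. How high is the barrier of this step? Which number do I mean when I say that? How far does it move when I change the kind of energy? How far when I change the method on the same structures? And what happens in a continuum?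

I fix my convention now: what follows is electronic energy at ωB97M-V/def2-TZVP on geometries from B3LYP-D3(BJ)/def2-SVP in the gas phase, with each barrier counted from the separated molecules, wherever nothing else is named. On that footing, the calculation gives a 12.9 kcal/mol barrier in electronic energy above the separated molecules at ωB97M-V/def2-TZVP//B3LYP-D3(BJ)/def2-SVP in the gas phase.

I start from that bare value and walk through the kinds of energy. With zero-point energy, I write down a 13.2 kcal/mol barrier in electronic energy with zero-point energy above the separated molecules at ωB97M-V/def2-TZVP//B3LYP-D3(BJ)/def2-SVP in the gas phase. As a cross-check, at B3LYP-D3(BJ)/def2-SVP in the gas phase, electronic energy with zero-point energy in place of electronic energy moves the barrier, counted from the separated molecules, by 0.3 kcal/mol: the two values count as about the same.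

The enthalpy of activation is the enthalpy of the transition state minus that of the separated reactants. Here I get a 13.0 kcal/mol barrier in enthalpy above the separated molecules at ωB97M-V/def2-TZVP//B3LYP-D3(BJ)/def2-SVP in the gas phase. Again as a cross-check, at B3LYP-D3(BJ)/def2-SVP in the gas phase, enthalpy in place of electronic energy moves the barrier, counted from the separated molecules, by 0.1 kcal/mol: the two values count as about the same.

Now free energy. The harmonic treatment gives a 24.6 kcal/mol barrier in free energy (harmonic, 1 atm) above the separated molecules at ωB97M-V/def2-TZVP//B3LYP-D3(BJ)/def2-SVP in the gas phase. Treating the low modes after Grimme, I arrive at a 25.7 kcal/mol barrier in free energy (low modes after Grimme, 1 atm) above the separated molecules at ωB97M-V/def2-TZVP//B3LYP-D3(BJ)/def2-SVP in the gas phase.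

Then I change the standard state. The harmonic treatment now gives a 22.7 kcal/mol barrier in free energy (harmonic, 1 M) above the separated molecules at ωB97M-V/def2-TZVP//B3LYP-D3(BJ)/def2-SVP in the gas phase. The low-mode treatment gives a 23.8 kcal/mol barrier in free energy (low modes after Grimme, 1 M) above the separated molecules at ωB97M-V/def2-TZVP//B3LYP-D3(BJ)/def2-SVP in the gas phase.

I go back to electronic energy and turn to the method. Keeping the structures of the saddle point and of the minima on both sides as B3LYP-D3(BJ)/def2-SVP gave them, the barrier in electronic energy above the separated molecules in the gas phase is 8.3 kcal/mol at B3LYP-D3(BJ)/def2-SVP, 6.0 kcal/mol at B3LYP-D3(BJ)/6-31G(d), 13.6 kcal/mol at M06-2X/6-311+G(d,p), 8.8 kcal/mol at PBE0-D3(BJ)/def2-SVP and 12.9 kcal/mol at ωB97M-V/def2-TZVP.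

I take each change on its own. Measured against the level of the geometries, in electronic energy in the gas phase, the change from B3LYP-D3(BJ)/def2-SVP to B3LYP-D3(BJ)/6-31G(d)//B3LYP-D3(BJ)/def2-SVP lowers the barrier, counted from the separated molecules, by 2.3 kcal/mol. On the next method, in electronic energy in the gas phase, the change from B3LYP-D3(BJ)/def2-SVP to M06-2X/6-311+G(d,p)//B3LYP-D3(BJ)/def2-SVP raises the barrier, counted from the separated molecules, by 5.3 kcal/mol. For the remaining one, in electronic energy in the gas phase, the change from B3LYP-D3(BJ)/def2-SVP to PBE0-D3(BJ)/def2-SVP//B3LYP-D3(BJ)/def2-SVP moves the barrier, counted from the separated molecules, by 0.5 kcal/mol: the two values count as about the same.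

Last, I put a continuum around the molecules. The barrier, counted from the separated molecules, rises by 1.3 kcal/mol on the way from the gas phase into a conductor-like polarizable continuum model of toluene, at B3LYP-D3(BJ)/def2-SVP, in electronic energy, and the barrier, counted from the separated molecules, rises by 1.6 kcal/mol on the way from the gas phase into the SMD (solvation model based on density) continuum model of toluene, at B3LYP-D3(BJ)/def2-SVP, in electronic energy.

I repeat that with the other solvent. The barrier, counted from the separated molecules, rises by 2.2 kcal/mol on the way from the gas phase into a conductor-like polarizable continuum model of acetonitrile, at B3LYP-D3(BJ)/def2-SVP, in electronic energy, and the barrier, counted from the separated molecules, rises by 2.0 kcal/mol on the way from the gas phase into the SMD (solvation model based on density) continuum model of acetonitrile, at B3LYP-D3(BJ)/def2-SVP, in electronic energy.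

Where does the step lead?

The step has a reaction energy of -83.3 kcal/mol in electronic energy between the minima at the two ends of the path at B3LYP-D3(BJ)/def2-SVP in the gas phase.

It also has a reaction energy of -90.5 kcal/mol in electronic energy between the minima at the two ends of the path at ωB97M-V/def2-TZVP//B3LYP-D3(BJ)/def2-SVP in the gas phase.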